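In `O=[N+]([O-])c1ccc([N:2]=[N+:5]=[N-:3])cc1.O=C[CH:6]=[CH2:8]>>O=C[C@@H:6]1[N:3]=[N:5][N:2](c2ccc([N+](=O)[O-])cc2)[CH2:8]1`, the azide `[N-:3]=[N+:5]=[N:2]c1ccc([N+](=O)[O-])cc1` meets the alkene `[CH2:8]=[CH:6]C=O`. The aryl group sits on N2, one of the two azide nitrogens that gain a bond, while the formyl group sits on C6 and C8 is a bare methylene end. Two bonds form, N2-C8 and N3-C6, and the product carries a ring of five atoms in which C8-C6 and N2-N5 are drawn as single bonds. The second member, with the azide `[N-:3]=[N+:5]=[N:2]c1c(F)c(F)c(F)c(F)c1F`, differs only in the group on N2. The 4-nitrophenyl group has its nitro group para to the ring carbon that carries N2, whereas the pentafluorophenyl group has fluorine on every other ring carbon, including the two next to that carbon.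

The forecaster reasoned, probably wrongly, that electron flow from the alkene into the empty orbital of the azide would govern the pairing of N2 with C8, a pairing that with an electron-poor alkene usually reflects flow the other way. It mistakenly reasoned that this orbital would sit heavily on N2, though in an azide it is larger on the terminal N3, and went on to argue that any pull on the electrons of the azide should lower the barrier. The forecaster expected the five fluorines to pull harder on N2 than the single nitro group would. The pentafluorophenyl azide should therefore have the lower barrier. The forecaster judged that both groups would pull strongly, and that this should limit the gap between the two barriers.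

The level is ωB97M-V/def2-TZVP//B3LYP-D3(BJ)/def2-SVP in the gas phase, the energies are given in electronic energy and a barrier is counted from the separated molecules, unless something else is named. The blind forecast that the pentafluorophenyl member would have the lower barrier holds: the barrier in electronic energy above the separated molecules at ωB97M-V/def2-TZVP//B3LYP-D3(BJ)/def2-SVP in the gas phase for the pentafluorophenyl member, 15.4 kcal/mol, is lower than that for the 4-nitrophenyl member, 17.2 kcal/mol. On the size of the gap, the blind forecast of 1.5 kcal/mol for the gap by which the pentafluorophenyl member would lie below the other, both barriers taken in electronic energy above the separated molecules at ωB97M-V/def2-TZVP//B3LYP-D3(BJ)/def2-SVP in the gas phase, came out 0.3 kcal/mol too small, which counts as a hit. Set side by side, the barrier in electronic energy above the separated molecules at ωB97M-V/def2-TZVP//B3LYP-D3(BJ)/def2-SVP in the gas phase of the pentafluorophenyl member lies 1.8 kcal/mol below that of the 4-nitrophenyl member.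

Each transition state holds the reacting atoms in a ring of five atoms, with the carbonyl group on C6 s-cis. The aryl group stands on N2. The bond to ask about is therefore N2-C8, and then N3-C6, which closes the ring at the formyl-bearing carbon. The bond orders are of Wiberg's kind, in the IAO basis and the charges are IAO charges, at B3LYP-D3(BJ)/def2-SVP. For these two bonds and the four atoms that they join, the two members are about the same in the mean share of their change in bond order that the two forming bonds have made, the charge on N2, the charge on N3, the charge on C8, the charge on C6 and the synchronicity, all at the transition state. As for the position on the path, the transition state is early in both members.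

The step ends in the ring of `O=C[C@H]1CN(c2ccc([N+](=O)[O-])cc2)N=N1` and of `O=C[C@@H]1CN(c2c(F)c(F)c(F)c(F)c2F)N=N1`, and for these two products the reaction energy in electronic energy between the separate, relaxed molecules of the two sides at ωB97M-V/def2-TZVP//B3LYP-D3(BJ)/def2-SVP in the gas phase for the 4-nitrophenyl member, -28.7 kcal/mol, is lower than that for the pentafluorophenyl member, -27.0 kcal/mol. Finally, the barriers once more: the barrier in electronic energy above the separated molecules at B3LYP-D3(BJ)/def2-SVP in the gas phase for the pentafluorophenyl member, 9.5 kcal/mol, is lower than that for the 4-nitrophenyl member, 10.9 kcal/mol.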